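`COC(=O)[N-:9]/[N+:7](C)=[N:5]/C.c1coc([C:3]#[CH:6])c1`

Take what stays the same. In both reactions the alkyne is `[CH:6]#[C:3]c1ccco1`, with the furan ring on C3 and a hydrogen on the terminal carbon C6. In both, the other partner holds a chain of three nitrogens, N5, N7 and N9, with a methyl group on N5, another on N7, a formal positive charge on N7 and a formal negative charge on N9. In both, N5-C3 and N9-C6 form, N5-N7 drops to a single bond, and a ring of five atoms closes.

What differs is one group on N9: the methoxycarbonyl member starts from `C/[N:5]=[N+:7](\C)[N-:9]C(=O)OC`, the trifluoroacetyl member from `C/[N:5]=[N+:7](\C)[N-:9]C(=O)C(F)(F)F`. N9 gains a bond, N9-C6, and the group stands directly on N9.

A sceptic wants three things known before saying anything about this group. Does the barrier move at all, and in which direction? Does N9-C6 come to a different point at the transition state? And does the change reach N5-C3, at the far end of the chain?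

Start with the barrier. Any energy needs a footing: energies are given in electronic energy at ωB97M-V/def2-TZVP//B3LYP-D3(BJ)/def2-SVP in the gas phase, unless something else is named, and a barrier is counted from the separated molecules. In the calculation, from the trifluoroacetyl member to the methoxycarbonyl member the barrier in electronic energy above the separated molecules at ωB97M-V/def2-TZVP//B3LYP-D3(BJ)/def2-SVP in the gas phase goes down by 1.4 kcal/mol, from 11.5 kcal/mol to 10.1 kcal/mol.

Now the bonds. To speak of how far each has come takes a measure: bond orders are Wiberg bond orders in the IAO basis, at B3LYP-D3(BJ)/def2-SVP. Where on the path does the saddle point of each member stand? The transition state is early in both members. How far has N9-C6 come, on the atom with the group, and how far has N5-C3 come, two bonds along the chain from N9? Set side by side, the two members are about the same in the mean share of their change in bond order that the two forming bonds have made, the share of its change in bond order that N5-C3 has made, the share of its change in bond order that N9-C6 has made and the synchronicity, all at the transition state.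

What of the end of the step? Each product has the five-membered ring, with C3-C6 now a double bond and the group still on N9. The reaction energy in electronic energy between the separate, relaxed molecules of the two sides at ωB97M-V/def2-TZVP//B3LYP-D3(BJ)/def2-SVP in the gas phase for the trifluoroacetyl member, -63.3 kcal/mol, is higher than that for the methoxycarbonyl member, -65.3 kcal/mol.

One check is left: what do the two barriers come to at the level of the geometries? The barrier in electronic energy above the separated molecules at B3LYP-D3(BJ)/def2-SVP in the gas phase for the trifluoroacetyl member, 5.3 kcal/mol, and that for the methoxycarbonyl member, 4.5 kcal/mol, are about the same.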